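`CC[C:7]#[N+:6][CH2-:9].FC(F)[C:5]1=[CH:3]CCC1>>CC[C:7]1=[N:6][CH2:9][C@:5]2(C(F)F)CCC[C@H:3]12`

`CC[C:7]#[N+:6][CH2-:9].FC(F)(F)[C:5]1=[CH:3]CCC1>>CC[C:7]1=[N:6][CH2:9][C@@:5]2(C(F)(F)F)CCC[C@@H:3]12`

Each of the two reactions drawn here, read from left to right, is a 1,3-dipolar cycloaddition of a nitrile ylide to an alkene.

Same in the difluoromethyl member and the trifluoromethyl member: the nitrile ylide. It has an ethyl group on C7, a triple bond from C7 to N6 and a methylene end at C9, with the formal positive charge on N6 and the formal negative charge on C9. The alkene's ring is also common to both, a five-membered carbocycle with its double bond between C5 and C3, and C3 carries one hydrogen. Two bonds form in each reaction, C7-C3 and C9-C5, and C7, N6, C9, C5 and C3 close a new five-membered ring. C3-C5 drops to a single bond. No bond breaks as drawn. N6 and C7 stay joined, by a double bond in the product.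

One group differs, and it sits on C5 itself, a reacting atom, the alkene carbon bonded to C9 in the product. The difluoromethyl member has two fluorines and a hydrogen on that group's carbon; the trifluoromethyl member has three fluorines there. Each product is bicyclic: the new ring, with the ethyl group on C7, shares C3-C5 with the original carbocycle, and the difluoromethyl or trifluoromethyl group stays on C5.

Each structure is the one optimised at B3LYP-D3(BJ)/def2-SVP, whatever the level of its energy; either member's barrier starts from the separated molecules; a gap is called only where it is larger than 1.0 kcal/mol; electronic energy and the gas phase apply to every barrier here.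

At M06-2X/def2-TZVP the barrier is 4.7 kcal/mol for the difluoromethyl member and 2.9 kcal/mol for the trifluoromethyl member; the trifluoromethyl member's is the lower by 1.8 kcal/mol.

At ωB97M-V/def2-TZVP one finds a barrier of 4.2 kcal/mol for the difluoromethyl member and of 2.5 kcal/mol for the trifluoromethyl member: the two lie 1.7 kcal/mol apart, and the trifluoromethyl member has the lower barrier.

Between M06-2X/def2-TZVP and ωB97M-V/def2-TZVP the two barriers move by -0.5 kcal/mol (the difluoromethyl member) and -0.4 kcal/mol (the trifluoromethyl member): the gap (the trifluoromethyl member's barrier less the difluoromethyl member's) goes from -1.8 kcal/mol to -1.7 kcal/mol and so moves by 0.1 kcal/mol.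

With 177 pairs of 187 reactions of this class counted, by size, the median move is 0.2 kcal/mol for a barrier and 0.2 kcal/mol for a gap, and eight gaps of ten move by 0.4 kcal/mol or less; 133 of the pairs have a gap that is called at M06-2X/def2-TZVP: at ωB97M-V/def2-TZVP the order is kept in 129 of these, turned round in none and too close to call in 4; this pair is one of those counted.

Should a further pair of this class come up, carry the gap over from M06-2X/def2-TZVP to ωB97M-V/def2-TZVP unchanged and allow 0.4 kcal/mol, which covers eight cases of ten; a single barrier moves no further here than a gap: 0.2 kcal/mol in the median against 0.2 kcal/mol; none of these numbers says how accurate either level is.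

This pair's gap moves by 0.1 kcal/mol, within the allowance of 0.4 kcal/mol; and the order stands: the lower barrier is the trifluoromethyl member's at M06-2X/def2-TZVP and at ωB97M-V/def2-TZVP.

How often such an estimate holds was counted on some computed cases of the class; for further cases it may hold less often.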